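The step as drawn is `C/[N:8]=[C:2](\C)[O:4][c:1]1ccccc1C1CC1>>C[N:8]([C:2](C)=[O:4])[c:1]1ccccc1C1CC1`. As drawn, from left to right, this step is a Chapman rearrangement.

Read the left side outward from the benzene ring. C1 is a ring carbon, and its one group off the ring is O4. One of the two ring carbons beside C1 bears a cyclopropyl group; the other bears hydrogen, as do the remaining ring carbons. O4 is a bridge, held by a single bond to C1 on one side and by a single bond to C2 on the other. C2 carries a methyl group and is joined by a double bond to N8, which carries a methyl group of its own. The starting molecule is therefore an aryl imidate, with the benzene ring attached through oxygen to the carbon of a carbon-nitrogen double bond.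

Four atoms take part: C1, O4, C2 and N8, linked in a chain in that order. The two ends of this chain, C1 and N8, are the pair that must become bonded. C1-N8 forms and C1-O4 breaks, so the benzene ring passes from oxygen to nitrogen. In the same step, O4-C2 rises to a double bond and C2-N8 drops to a single bond. The cyclopropyl group and both methyl groups stay in place on the atoms that carry them.

The product, `C[C:2](=[O:4])[N:8](C)[c:1]1ccccc1C1CC1`, is an amide: N8 now bears three carbon groups, and O4 is bonded to C2 alone.

On geometries from B3LYP-D3(BJ)/def2-SVP throughout: electronic energies in the gas phase, with barriers from the reactant at its lowest located minimum. The barrier of this step: 41.3 kcal/mol at B3LYP-D3(BJ)/def2-SVP; 41.1 kcal/mol at B3LYP-D3(BJ)/def2-TZVP; the move, -0.2 kcal/mol. The class's own record, 102 steps computed alike: a median move of -0.5 kcal/mol, eight of ten from -1.8 kcal/mol to +0.1 kcal/mol: this step lies inside that span. Between B3LYP-D3(BJ)/def2-SVP and B3LYP-D3(BJ)/def2-TZVP the class's median move is small, -0.5 kcal/mol: on a next step of this class computed alike it is the allowance that counts: 1.3 kcal/mol around the barrier at B3LYP-D3(BJ)/def2-SVP with the median added, as in eight of ten or more of these steps. This step's own sum, 40.8 kcal/mol, misses its barrier at B3LYP-D3(BJ)/def2-TZVP by 0.3 kcal/mol: within the allowance.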